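At the reactant end of the path, before any bond has started to change, two molecules make up the system. In `[CH2:6]=[S+:7][O-:9]` the methylene carbon C6 is double-bonded to S7, which carries a formal positive charge, and S7 is single-bonded to O9, which carries a formal negative charge; C6, S7 and O9 make a chain with carbon at one end and oxygen at the other. In `C/[CH:5]=[CH:2]\CO` the double bond C2-C5 links two carbons that each bear one hydrogen: C5 holds a methyl group, and C2 holds a hydroxymethyl group. The whole step is drawn as `[CH2:6]=[S+:7][O-:9].C/[CH:5]=[CH:2]\CO>>C[C@H:5]1[O:9][S:7][CH2:6][C@H:2]1CO`. The step drawn here, read from left to right, is a 1,3-dipolar cycloaddition of a sulfine (a thiocarbonyl oxide) to an alkene.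

Reading across the arrow, the two ends of the chain attach to the two alkene carbons: C6 goes to C2, and O9 goes to C5. Two bonds form, C6-C2 and O9-C5. In the same step C6-S7 drops to a single bond, and C2-C5 drops to a single bond. The drawn product `C[C@H:5]1[O:9][S:7][CH2:6][C@H:2]1CO` is a five-membered ring of C2, C5, O9, S7 and C6, with the methyl group on C5 and the hydroxymethyl group on C2. The formal charges of the starting chain have gone from the drawing. The drawing leaves open the place of the transition state on the path, the height of the barrier and the energy of the whole step.

Here the level is B3LYP-D3(BJ)/def2-SVP in the gas phase, energies are told in electronic energy and a barrier is measured from the complex of the two partners, save where something else is named. This step's numbers are for its exo transition state, which lies above the endo one. The bond orders are of Wiberg's kind, in the IAO basis. Attention goes to the atom pairs C6 with C2 and O9 with C5: once 3% of the stretch of the path in which the bonds change lies behind, the electronic energy at B3LYP-D3(BJ)/def2-SVP in the gas phase has come to 6.9 kcal/mol above the complex of the two partners; C6-C2 measures 2.71 Å (bond order 0.06), O9-C5 measures 2.58 Å (0.06).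

Where does the transition state lie? 41% of the stretch of the path in which the bonds change lies before the transition state. How high does it stand? The calculation gives a barrier of 15.3 kcal/mol at B3LYP-D3(BJ)/def2-SVP in the gas phase, in electronic energy, above the complex of the two partners, beside a barrier of 23.1 kcal/mol at ωB97M-V/def2-TZVP//B3LYP-D3(BJ)/def2-SVP in the gas phase, in electronic energy, above the complex of the two partners. How far have the two forming bonds come at that saddle point? The two forming bonds have made 34% of their change in bond order at the transition state, on average: by that measure (under 40% early, over 60% late) it is early; where it lies on the way, in per cent of the stretch, is another measure. The path runs in one stage.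

Past the transition state, the bonds to read are again C6-C2 and O9-C5: once 76% of the stretch of the path in which the bonds change lies behind, the electronic energy at B3LYP-D3(BJ)/def2-SVP in the gas phase has come to 6.2 kcal/mol below the complex of the two partners; C6-C2 measures 1.72 Å (bond order 0.88), O9-C5 measures 1.94 Å (0.68). The path goes on beyond the point at 76% of that stretch: the energy there is still 33.8 kcal/mol above the minimum at the product end of the path. The whole step has a reaction energy of -40.0 kcal/mol at B3LYP-D3(BJ)/def2-SVP in the gas phase, in electronic energy, between the minima at the two ends of the path. Oxidised sulfur needs a larger basis than def2-SVP. This step's reaction energy is better taken from ωB97M-V/def2-TZVP, which on the same geometries gives -33.8 kcal/mol.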